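On seeing `C[O:1][C@@:4](C)(O)[C@H:9](C)[OH:5]` beside `C[O:1][C@H:9](C)[C:4](C)(O)[OH:5]`, the forecaster pictured a double shift across the carbon-carbon bond that joins C4 and C9. The drawn structures say this much to anyone. The methoxy oxygen O1 sits on C4, which also carries a methyl group and a hydroxyl group. The hydroxyl oxygen O5 sits on C9, which carries a methyl group and a hydrogen. In the product the two oxygens have changed places. C4-O1 breaks and C9-O1 forms. C9-O5 breaks and C4-O5 forms. The four reacting atoms form a ring of four atoms at the transition state.

What did the forecaster make of this? The forecaster reasoned that both oxygens would bridge the two carbons in one motion. It reasoned that a neutral exchange with no catalyst would get no help from charge separation. Both carbons should then carry partial positive character, and the forecaster thought that strong, polarised carbon-oxygen bonds would have to be pulled apart. A very high barrier was expected for this swap. The forecaster argued that the overall energy change should be small, and it pictured the two migrations as mirror-like. The transition state was expected to be central. On the distances, the forecaster thought that a bridging oxygen would stand well extended from both carbons. The forecaster judged C4 to be the centre that would carry positive charge more easily, so it expected the forming C4-O5 contact to be somewhat longer than the breaking C9-O5 bond.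

A sceptic wants the geometry before anything else. What were the two breaking bonds before the reaction set in? The optimised reactant minimum has a C4-O1 distance of 1.42 Å at the reactant end of the path and a C9-O5 distance of 1.41 Å. How long is the new contact from O5 at the saddle point? The optimised structure there has a C4-O5 distance of 2.01 Å at the transition state. The forecast of 1.97 Å for C4-O5 is 0.04 Å shorter than the calculated value and counts as a hit. And the bond that the same oxygen is giving up? The calculation finds a C9-O5 distance of 1.85 Å. On that second length, the forecast of 1.90 Å for C9-O5 is 0.05 Å longer than the calculated value and counts as a hit. What of the methoxy oxygen? Its two contacts can be set side by side: C4-O1 at the transition state, 2.14 Å, is longer than C9-O1, 1.99 Å.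

Lengths alone do not tell how much bonding is left, and that needs a definition: by bond order is meant the Wiberg bond order in the IAO basis, by charge the IAO charge, at B3LYP-D3(BJ)/def2-SVP. With it in hand, each bond can be asked how far it has come. For the methoxy oxygen, C4-O1 stands at 80% of its change in bond order at the transition state, and C9-O1 stands at 34% of its change in bond order. For the hydroxyl oxygen, C9-O5 stands at 56% of its change in bond order, and C4-O5 stands at 29% of its change in bond order. What does that say about the four bonds as a set? The four forming and breaking bonds have made 50% of their change in bond order on average. As to where the saddle point sits, the blind forecast that the transition state would be central holds: this is a central transition state. The evenness of the four changes has its own measure, and the calculation gives a synchronicity of 0.75 at the transition state. Does charge shift onto the oxygens on the way? O1 goes from a charge of -0.40 e on O1 at the reactant end of the path to a charge of -0.61 e on O1 at the transition state. O5 goes from a charge of -0.54 e on O5 at the reactant end of the path to a charge of -0.66 e on O5 at the transition state.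

What remains is the height of the climb, and before any energy is named its convention must be fixed: unless something else is named, an energy here is an electronic energy at M06-2X/def2-TZVP on geometries from B3LYP-D3(BJ)/def2-SVP in the gas phase, and a barrier is counted from the minimum at the reactant end of the path. How do the two ends of the path compare? The two minima are linked by a reaction energy in electronic energy between the minima at the two ends of the path at M06-2X/def2-TZVP//B3LYP-D3(BJ)/def2-SVP in the gas phase that comes to -1.8 kcal/mol. How high is the saddle point between them? The computed path has an 87.5 kcal/mol barrier in electronic energy above the minimum at the reactant end of the path at M06-2X/def2-TZVP//B3LYP-D3(BJ)/def2-SVP in the gas phase. Set against that figure, the blind forecast of 62.0 kcal/mol for the barrier in electronic energy above the minimum at the reactant end of the path at M06-2X/def2-TZVP//B3LYP-D3(BJ)/def2-SVP in the gas phase lies 25.5 kcal/mol under the calculated value.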